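Which bonds have to be made and broken in `COC(OC)/[N:7]=[C:1](\C)[O:6][c:9]1ccccc1>>COC(OC)[N:7]([C:1](C)=[O:6])[c:9]1ccccc1`? The step drawn here, read from left to right, is a Chapman rearrangement. The bond to be made is C9-N7, and the bond to be broken is C9-O6. C9 is the ring carbon of the phenyl group that carries the link to the rest of the molecule: on the left of the arrow its partner is O6, and on the right its partner is N7.

What happens to the atoms between those two ends? In the reactant, N7, C1, O6 and C9 form an open chain of four atoms, with C1 and O6 in the middle. The new bond joins the two ends of this chain. Two bonds inside the chain keep their partners and change their order. O6-C1 rises to a double bond. C1-N7 drops to a single bond.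

What is the reactant? The molecule `COC(/[N:7]=[C:1](\C)[O:6][c:9]1ccccc1)OC` is an imidate. Its carbon C1 has three neighbours: N7 through a double bond, O6 through a single bond, and the carbon of a methyl group. O6 has two neighbours, C1 and C9. N7 also has two neighbours: C1 and the carbon of a dimethoxymethyl group, which bears two methoxy groups and one hydrogen.

What else sits at the reacting atoms? The phenyl ring has six carbons and carries no substituent beyond the link at C9. The methyl group stays on C1 and the dimethoxymethyl group stays on N7, on both sides of the arrow.

What is new in the product? The molecule `COC(OC)[N:7]([C:1](C)=[O:6])[c:9]1ccccc1` is a tertiary amide. N7 now bears three carbons: C1 of an acetyl group, C9 of the phenyl group and the dimethoxymethyl carbon. O6 now bears C1 alone, as the carbonyl oxygen.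

Counted from the reactant at its lowest located minimum; in this class one molecule passes through the saddle point; all at B3LYP-D3(BJ)/def2-SVP, geometries and harmonic frequencies too, as an ideal gas at 298.15 K and 1 atm. A Gibbs free energy of activation adds to the electronic barrier the changes in zero-point energy, thermal enthalpy and, times minus the temperature, entropy. In electronic energy 40.9 kcal/mol, in free energy 39.9 kcal/mol: this reaction's correction comes to -1.0 kcal/mol. 127 reactions of the class are counted: their median correction is -1.0 kcal/mol, and four of five run from -1.7 kcal/mol to -0.5 kcal/mol; here it lies inside that range. Taking 1.0 kcal/mol off the electronic barrier of each of these reactions gave the one in free energy to within 0.7 kcal/mol in at least four cases in five: the margin to keep. Here: 40.9 kcal/mol less 1.0 kcal/mol leaves 39.9 kcal/mol, against 39.9 kcal/mol computed: 0.0 kcal/mol apart, inside the margin.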